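Question: for the rearrangement `O=[C:7]1N[CH:6]=[C:3](O)C[O:4]1>>O=[C:7]1N[CH:6]1[C:3]1(O)C[O:4]1`, how high is the barrier, how long are C3-O4 and C7-O4 at the saddle point, and where on the path does the transition state lie?

The forecaster thought at once of everything the reactant would have to give up in a single move. As drawn, `O=[C:7]1N[CH:6]=[C:3](O)C[O:4]1` is a six-membered ring in which the carbonyl carbon C7 is joined to the ring oxygen O4 and to the nitrogen, and in which C6 and C3 share a double bond, with a hydroxyl group on C3. In `O=[C:7]1N[CH:6]1[C:3]1(O)C[O:4]1` there are two three-membered rings, joined by the bond between C6 and C3. One holds C7, the nitrogen and C6. The other holds C3, the methylene carbon and O4. To get there C7-C6 forms, C3-O4 forms, C7-O4 breaks, and C3-C6 drops to a single bond. The reacting atoms C7, C6, C3 and O4 make up a ring of four atoms at the saddle point.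

The forecaster reasoned that the stabilisation of the carbonyl group by its ring oxygen would be lost, that the double bond of the enol would be used up, and that a relaxed six-membered ring would be exchanged for two small rings. It reasoned that the hydroxyl group and the nitrogen could offer no help, since it pictured no charge being spread out that they could take up. The product should therefore lie well above the reactant, and the barrier was expected to lie above the product still. From so costly a step the forecaster inferred that the transition state should look like the product. The new carbon-oxygen bond was expected to be already drawn in, and the old one was expected to be stretched beyond a single bond yet still in contact.

Now the optimised saddle point, which has a single imaginary frequency of 489i cm-1. The oxygen O4 is the atom that changes partners, and its new contact comes out as a C3-O4 distance of 2.10 Å at the transition state, against a C3-O4 distance of 1.41 Å at the product end of the path. On this length, the blind forecast of 1.85 Å for C3-O4 at the transition state came out 0.25 Å too short. The bond that O4 gives up starts from a C7-O4 distance of 1.36 Å at the reactant end of the path, and the calculation stretches it to a C7-O4 distance of 2.19 Å at the transition state. The forecast of 2.05 Å for C7-O4 came out 0.14 Å too short, which counts as a hit. The carbon-carbon contact stands at a C7-C6 distance of 1.62 Å.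

How far has each bond come? A convention is needed here: the charges are IAO charges and the bond orders are of Wiberg's kind, in the IAO basis, at B3LYP-D3(BJ)/def2-SVP. By that count C7-O4 has covered 81% of the way to its product bond order at the transition state, and C7-C6 has covered 68% of the way to its product bond order. For the epoxide closure, C3-O4 has covered 25% of the way to its product bond order. As to the sequence, along the path C3-O4 lags behind C7-O4, and along the path C7-C6 changes before C3-O4. The oxygen in transit carries -0.35 e on O4 at the reactant end of the path and -0.62 e on O4 at the transition state. Over all of them, the three forming and breaking bonds have made 58% of their change in bond order on average. Regarding the place of the saddle point on the path, the blind forecast that the transition state would be late does not hold: the transition state is central.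

The energy remains, and its convention comes with it: barriers are counted from the minimum at the reactant end of the path; unless something else is named they are given in electronic energy, in the gas phase, at ωB97M-V/def2-TZVP//B3LYP-D3(BJ)/def2-SVP. The product end gives a reaction energy in electronic energy between the minima at the two ends of the path at ωB97M-V/def2-TZVP//B3LYP-D3(BJ)/def2-SVP in the gas phase that comes to 54.3 kcal/mol. The climb to the saddle point amounts to a barrier of 90.7 kcal/mol in electronic energy above the minimum at the reactant end of the path at ωB97M-V/def2-TZVP//B3LYP-D3(BJ)/def2-SVP in the gas phase. Set against this number, the blind forecast of 85.0 kcal/mol for the barrier in electronic energy above the minimum at the reactant end of the path at ωB97M-V/def2-TZVP//B3LYP-D3(BJ)/def2-SVP in the gas phase came out 5.7 kcal/mol too low.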